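How high is the barrier for `[CH:1]#[N+:9][CH2-:4].C/[CH:8]=[CH:6]/C>>C[C@@H:8]1[CH:1]=[N:9][CH2:4][C@H:6]1C`, and which bonds does it concern?

Let us begin with the bonds. C1-C8 has to form, and C4-C6 has to form, so two new carbon-carbon bonds appear. C8-C6 drops to a single bond. No bond has to break outright.

Now take the reactants one at a time. In `[CH:1]#[N+:9][CH2-:4]` there is a chain of three heavy atoms. C1 carries one hydrogen and stands at the end with the triple bond to N9. N9, in the middle, bears the formal positive charge. C4 is a methylene end and bears the formal negative charge. In `C/[CH:8]=[CH:6]/C` there are four carbons in a row: C8 and C6 are the two middle ones, joined by the double bond, and each bears one hydrogen and one methyl group. The two methyl groups are drawn on opposite sides of that double bond.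

Next, pair the ends. C1 meets C8 and C4 meets C6, so the three-atom chain and the two alkene carbons close up into one ring. Walk around `C[C@@H:8]1[CH:1]=[N:9][CH2:4][C@H:6]1C` to count it: C8, C1, N9, C4, C6, and back to C8. That is a five-membered ring with one nitrogen and four carbons.

Now check what each atom has become as drawn. C1 has a double bond to N9 in place of the triple bond, and it still carries its hydrogen. N9 no longer bears a formal charge, and neither does C4, so the product is drawn with no charges at all. C4 is a ring methylene between N9 and C6. C8 and C6 each keep their methyl group and their hydrogen, and both are drawn as stereocentres.

That is the whole change as drawn, and it passes through one saddle point. Its height is the next thing to ask about.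

Each number in a solvent rests on single points at the gas-phase geometries, in electronic energy at B3LYP-D3(BJ)/def2-SVP, and is set against the gas phase; the barrier is counted from the complex of the two partners; up to 0.5 kcal/mol counts as about the same. The calculation gives this step a barrier of 12.0 kcal/mol in the gas phase. Acetonitrile raises the barrier by 1.6 kcal/mol in the conductor-like model and raises it by 1.5 kcal/mol in SMD. Toluene raises the barrier by 0.8 kcal/mol in the conductor-like model and raises it by 0.7 kcal/mol in SMD. Of the two solvents in the conductor-like model, acetonitrile gives the higher barrier, by 0.8 kcal/mol. The charges are IAO charges. The labelled atoms are C1, N9 and C4 of the three-atom chain and C8 and C6 of the alkene: at them C1-C8 and C4-C6 form, and C8-C6 drops to a single bond. The labelled atoms bear 0.11 e less charge, whatever its sign, at the transition state than at the reactant end of the path. In every 100 steps computed alike whose labelled atoms bear over 0.10 e less charge, signs aside, at the transition state, acetonitrile in the conductor-like model lowers the barrier in 31, raises it in 32 and leaves it about the same in 37: this step belongs to the 32 with the higher barrier; in SMD acetonitrile raises this step's barrier.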